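The bonds to be made in `COC(=O)[C:7](C#N)=[N+:3]=[N-:4].FC(F)(F)[C:5]#[CH:2]>>COC(=O)[C@:7]1(C#N)[N:3]=[N:4][C:5](C(F)(F)F)=[CH:2]1` are C7-C2 and N4-C5, and the bonds to be taken back by one order are C7-N3 and C2-C5. As drawn, from left to right, this step is a 1,3-dipolar cycloaddition of a diazo compound to an alkyne.

What does the diazo compound carry? Its carbon, C7, bears a methyl ester group and a cyano group and has no hydrogen. A double bond joins C7 to N3, which carries the formal positive charge. N3 is joined in turn by a double bond to the terminal nitrogen N4, which carries the formal negative charge.

And the alkyne? It is a small molecule of three carbon atoms. C5 bears a trifluoromethyl group, C2 bears a hydrogen, and a triple bond joins the two.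

Which end meets which? As drawn, C7 joins the hydrogen-bearing C2, and the terminal N4 joins C5, the carbon with the trifluoromethyl group. N3 takes no new partner.

What becomes of the multiple bonds already there? C7-N3 drops to a single bond. C2-C5 is drawn triple in the reactant and double in the product. Between N3 and N4 a double bond is drawn on both sides of the arrow, and the product carries neither formal charge.

What is new in the product? It holds a five-membered ring of C7, N3, N4, C5 and C2. C7 is now a ring carbon with four single bonds, to N3, C2, the ester group and the cyano group, and the product is drawn with one configuration there.

Both barriers are electronic energies in the gas phase, counted from the separated molecules, on geometries from B3LYP-D3(BJ)/def2-SVP. This step's barrier is 21.4 kcal/mol at M06-2X/def2-TZVP and 19.3 kcal/mol at ωB97M-V/def2-TZVP: it moves by -2.1 kcal/mol. Among the 226 steps of its class computed alike the median move is -1.9 kcal/mol; between -2.4 kcal/mol and -1.4 kcal/mol lie eight of ten: this step lies inside that span. The barrier at M06-2X/def2-TZVP with the class's median added came within 0.5 kcal/mol of the barrier at ωB97M-V/def2-TZVP in eight of ten or more of these steps: allow for as much on a next step of the class. Tried on this step: 19.5 kcal/mol expected, 19.3 kcal/mol found at ωB97M-V/def2-TZVP: off by 0.2 kcal/mol, inside the allowance.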